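`CC(C)(C)Oc1ccc(-[c:3]2[n:7][s:4][c:9](=O)[o:1]2)o1`

C3 carries a furan ring, and the far position of that furan ring bears a tert-butoxy group. C3 belongs to a five-membered ring and is bonded to N7 and O1. N7 is bonded to S4, S4 to C9, and C9 is bonded to O1 and carries the carbonyl oxygen. The reaction as drawn is `CC(C)(C)Oc1ccc(-[c:3]2[n:7][s:4][c:9](=O)[o:1]2)o1>>CC(C)(C)Oc1ccc([C:3]#[N+:7][S-:4])o1.O=[C:9]=[O:1]`. As drawn, from left to right, this step is a loss of carbon dioxide from a 1,3,4-oxathiazol-2-one to a nitrile sulfide. Two bonds break, C3-O1 and S4-C9. In the drawn products, C3-N7 is a triple bond and C9-O1 is a double bond of carbon dioxide.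

One would expect the furan ring to ease the fragmentation somewhat through its conjugation with C3. The forecaster reasoned that two sigma bonds must stretch well before the new pi bonds form. That cost was expected to outweigh the help of the furan ring. Carbon dioxide should bring a large stabilising gain. The forecaster judged the nitrile sulfide a charge-separated dipole with a weak nitrogen-sulfur bond. It expected the loss of a stable ring to weigh against the gain. The step should therefore stay uphill in electronic energy despite the furan ring.

How high is the climb to the saddle point? What follows is electronic energy at ωB97M-V/def2-TZVP on geometries from B3LYP-D3(BJ)/def2-SVP in the gas phase wherever nothing else is named, with each barrier counted from the reactant at its lowest located minimum. The calculation gives a barrier of 38.8 kcal/mol in electronic energy above the reactant at its lowest located minimum at ωB97M-V/def2-TZVP//B3LYP-D3(BJ)/def2-SVP in the gas phase. On the height of this saddle point, the blind forecast of 31.0 kcal/mol for the barrier in electronic energy above the reactant at its lowest located minimum at ωB97M-V/def2-TZVP//B3LYP-D3(BJ)/def2-SVP in the gas phase was 7.8 kcal/mol too low.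

With zero-point energy included, the step has a barrier of 36.7 kcal/mol in electronic energy with zero-point energy above the reactant at its lowest located minimum at ωB97M-V/def2-TZVP//B3LYP-D3(BJ)/def2-SVP in the gas phase. The enthalpy scale gives a barrier of 37.2 kcal/mol in enthalpy above the reactant at its lowest located minimum at ωB97M-V/def2-TZVP//B3LYP-D3(BJ)/def2-SVP in the gas phase. Free energy comes next, with a barrier of 36.2 kcal/mol in free energy (harmonic, 1 atm) above the reactant at its lowest located minimum at ωB97M-V/def2-TZVP//B3LYP-D3(BJ)/def2-SVP in the gas phase. Treating the low modes after Grimme yields a barrier of 36.3 kcal/mol in free energy (low modes after Grimme, 1 atm) above the reactant at its lowest located minimum at ωB97M-V/def2-TZVP//B3LYP-D3(BJ)/def2-SVP in the gas phase. The standard state of a free energy is the reference concentration or pressure to which every species is referred, for a dissolved species a fixed molarity. The molar standard state gives a barrier of 36.2 kcal/mol in free energy (harmonic, 1 M) above the reactant at its lowest located minimum at ωB97M-V/def2-TZVP//B3LYP-D3(BJ)/def2-SVP in the gas phase. With the low modes after Grimme, the same standard state gives a barrier of 36.3 kcal/mol in free energy (low modes after Grimme, 1 M) above the reactant at its lowest located minimum at ωB97M-V/def2-TZVP//B3LYP-D3(BJ)/def2-SVP in the gas phase.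

Turning to the level of theory, the barrier in electronic energy above the reactant at its lowest located minimum in the gas phase, always with the saddle point and the minima on both sides as optimised at B3LYP-D3(BJ)/def2-SVP, comes to 32.1 kcal/mol at B3LYP-D3(BJ)/def2-SVP, 32.5 kcal/mol at B3LYP/6-31G(d), 39.9 kcal/mol at M06-2X/6-31G(d), 38.1 kcal/mol at PBE0-D3(BJ)/def2-TZVP and 38.8 kcal/mol at ωB97M-V/def2-TZVP. Set against B3LYP-D3(BJ)/def2-SVP, B3LYP/6-31G(d)//B3LYP-D3(BJ)/def2-SVP moves the barrier, counted from the reactant at its lowest located minimum, by 0.4 kcal/mol, which counts as about the same, both in electronic energy in the gas phase. The next comparison is this: set against B3LYP-D3(BJ)/def2-SVP, M06-2X/6-31G(d)//B3LYP-D3(BJ)/def2-SVP raises the barrier, counted from the reactant at its lowest located minimum, by 7.8 kcal/mol, both in electronic energy in the gas phase. The third runs the same way: set against B3LYP-D3(BJ)/def2-SVP, PBE0-D3(BJ)/def2-TZVP//B3LYP-D3(BJ)/def2-SVP raises the barrier, counted from the reactant at its lowest located minimum, by 6.0 kcal/mol, both in electronic energy in the gas phase.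

Continuum models of the medium come last, and going from the gas phase to a conductor-like polarizable continuum model of acetonitrile at B3LYP-D3(BJ)/def2-SVP, in electronic energy, lowers the barrier, counted from the reactant at its lowest located minimum, by 2.7 kcal/mol, while going from the gas phase to the SMD (solvation model based on density) continuum model of acetonitrile at B3LYP-D3(BJ)/def2-SVP, in electronic energy, lowers the barrier, counted from the reactant at its lowest located minimum, by 2.8 kcal/mol. Next, going from the gas phase to a conductor-like polarizable continuum model of toluene at B3LYP-D3(BJ)/def2-SVP, in electronic energy, lowers the barrier, counted from the reactant at its lowest located minimum, by 1.4 kcal/mol, while going from the gas phase to the SMD (solvation model based on density) continuum model of toluene at B3LYP-D3(BJ)/def2-SVP, in electronic energy, lowers the barrier, counted from the reactant at its lowest located minimum, by 1.5 kcal/mol.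

The path shows a 7.1 kcal/mol reaction energy in electronic energy between the minima at the two ends of the path at B3LYP-D3(BJ)/def2-SVP in the gas phase. It also shows a 16.9 kcal/mol reaction energy in electronic energy between the minima at the two ends of the path at ωB97M-V/def2-TZVP//B3LYP-D3(BJ)/def2-SVP in the gas phase. The step has a 21.8 kcal/mol reaction energy in electronic energy between the separate, relaxed molecules of the two sides at ωB97M-V/def2-TZVP//B3LYP-D3(BJ)/def2-SVP in the gas phase. The blind forecast of 10.0 kcal/mol for the reaction energy in electronic energy between the separate, relaxed molecules of the two sides at ωB97M-V/def2-TZVP//B3LYP-D3(BJ)/def2-SVP in the gas phase was 11.8 kcal/mol too low.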